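`C=[C:1](C)[CH:5](N)[N:2]=[O:8]`

Which bonds have to be made and broken among C1, C5, N2 and O8? Read them off the step as drawn: `C=[C:1](C)[CH:5](N)[N:2]=[O:8]>>C=[C:1](C)/[N+:2]([O-:8])=[CH:5]/N`. The bonds that change in this step: a carbon-nitrogen bond forms, a carbon-carbon bond breaks, a carbon-nitrogen single bond becomes a double bond and a nitrogen-oxygen double bond becomes a single bond; the members of its class, steps that start from one molecule, drawn from a public data set and recomputed here, share this pattern. For the class it counts which bonds change and which of them share an atom, nothing else in the molecule; no member has more than 9 non-hydrogen atoms.

What are you looking at on the left? You have a small open-chain nitroso compound with one saturated carbon at its centre. That carbon is C5: it carries one hydrogen and an amino group, and it is bonded to both C1 and N2. And C1? It is an alkene carbon, bearing a methyl group and a double bond to a methylene end. N2 is bonded to C5 and, by a double bond, to O8.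

Now take the skeleton. C5-C1 breaks, and C1-N2 is the new bond, joining the alkene carbon to nitrogen. At the saddle point, three of the four labelled atoms form a ring, and the other labelled atom lies outside it.

What is new on the right? You now have a nitrone: C5-N2 rises to a double bond and N2-O8 drops to a single bond. N2 bears C1, C5 and O8 and a formal positive charge, O8 a formal negative charge, and C5 keeps its hydrogen and amino group on the new double bond.

Both barriers are electronic energies in the gas phase, counted from the minimum at the reactant end of the path, on geometries from B3LYP-D3(BJ)/def2-SVP. At B3LYP-D3(BJ)/def2-SVP this step's barrier is 30.8 kcal/mol, at ωB97M-V/def2-TZVP 33.4 kcal/mol: a move by +2.6 kcal/mol. The 33 steps of its class computed alike show +4.0 kcal/mol in the median for that change, eight of ten between +2.6 kcal/mol and +5.7 kcal/mol: this step lies at the lower edge of that span. For a next step of this class computed alike, add the class's median to its barrier at B3LYP-D3(BJ)/def2-SVP and allow 1.7 kcal/mol either way for the barrier at ωB97M-V/def2-TZVP: the sum lay that near in eight of ten or more of the steps counted. Left as it stands, this step's 30.8 kcal/mol at B3LYP-D3(BJ)/def2-SVP lies 2.6 kcal/mol from its barrier at ωB97M-V/def2-TZVP; with the median added the sum reads 34.8 kcal/mol and misses by 1.4 kcal/mol: within the allowance. The 33 steps counted include this step.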